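I start with the drawing of the difluoromethyl member: `FC(F)[C+]([CH:4]=[CH2:7])[CH:2]=[CH2:5]>>FC(F)C1=[CH:2][CH2:5][CH2:7][CH+:4]1`. Its partner is the 4-fluorophenyl member, with the reactant `[CH2:7]=[CH:4][C+]([CH:2]=[CH2:5])c1ccc(F)cc1` and the same labels on the reacting atoms. I read the skeleton. One carbon carries the formal positive charge and two vinyl arms. One arm is C2 and C5. The other arm is C4 and C7. The varied group stands on the charged carbon, and that carbon is bonded to C2 and C4. I commit to this: the group sits next to C2 and C4, and on neither end of the new bond.

Now the one change itself. In the difluoromethyl member the group is a saturated carbon carrying two fluorines and one hydrogen. In the 4-fluorophenyl member a six-membered ring stands there, with a fluorine on the ring carbon opposite the point of attachment. All else is identical.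

Next, the bonds. C7-C5 forms. C7-C4 drops to a single bond. C2-C5 drops to a single bond. The bond between C2 and the carbon that carries the varied group rises to a double bond. The product is drawn with a five-membered ring. The positive charge now stands on C4.

That leaves four open questions. How high is the barrier for each group? How far has C7-C5 come at each transition state? What charge sits on its two ends? Where does each step end?

I need energies now. Unless something else is named, an energy here is an electronic energy at ωB97M-V/def2-TZVP on geometries from B3LYP-D3(BJ)/def2-SVP in the gas phase and a barrier is counted from the reactant at its lowest located minimum. In the calculation, from the 4-fluorophenyl member to the difluoromethyl member the barrier in electronic energy above the reactant at its lowest located minimum at ωB97M-V/def2-TZVP//B3LYP-D3(BJ)/def2-SVP in the gas phase goes down by 9.9 kcal/mol, from 12.4 kcal/mol to 2.5 kcal/mol.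

I turn to the two transition states. Bond orders are Wiberg bond orders in the IAO basis and charges are IAO charges, at B3LYP-D3(BJ)/def2-SVP. I take C7-C5 now, the one bond drawn as forming, and ask how far it has come. The share of its change in bond order that C7-C5 has made at the transition state of the 4-fluorophenyl member, 41%, is larger than that at the transition state of the difluoromethyl member, 27%. Placed along the path, the transition state of the difluoromethyl member is early, and the transition state of the 4-fluorophenyl member is central.

I move on to the atoms of the new bond. At one end, the charge on C7 at the transition state of the 4-fluorophenyl member, -0.18 e, is more negative than that at the transition state of the difluoromethyl member, -0.14 e. At the other end, the charge on C5 at the transition state of the 4-fluorophenyl member, -0.18 e, is more negative than that at the transition state of the difluoromethyl member, -0.14 e.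

Now the end of the step. Both products carry the new ring. The calculation finds that the reaction energy in electronic energy between the reactant and the product, each at its lowest located minimum at ωB97M-V/def2-TZVP//B3LYP-D3(BJ)/def2-SVP in the gas phase for the 4-fluorophenyl member, -12.3 kcal/mol, is higher than that for the difluoromethyl member, -28.6 kcal/mol.

I take the barrier once again, for both members: the barrier in electronic energy above the reactant at its lowest located minimum at B3LYP-D3(BJ)/def2-SVP in the gas phase for the 4-fluorophenyl member, 14.9 kcal/mol, is higher than that for the difluoromethyl member, 6.1 kcal/mol.

One question remains. Does the share of bond change at the transition state go along with the barrier in this pair?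

In this pair the lower barrier in electronic energy above the reactant at its lowest located minimum at ωB97M-V/def2-TZVP//B3LYP-D3(BJ)/def2-SVP in the gas phase goes with the smaller share of its change in bond order that C7-C5 has made at the transition state.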